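Which bonds have to be made and broken in `O=C1CC[N+:8](=[CH2:6])[N-:7]1.FC(F)(F)c1ccc([C:5]#[CH:1])cc1>>O=C1CC[N:8]2[CH2:6][C:5](c3ccc(C(F)(F)F)cc3)=[CH:1][N:7]12`, and what is each molecule on the two sides?

Two bonds have to be made, C6-C5 and N7-C1, and no pair of bonded atoms comes apart entirely. As drawn, from left to right, this step is a 1,3-dipolar cycloaddition of an azomethine imine to an alkyne.

Take the left side. One reactant is a five-membered ring built from N7, N8, a carbonyl carbon and two methylene carbons; those two methylene carbons link the carbonyl carbon to N8. N7 carries the formal negative charge and is bonded to the carbonyl carbon and to N8. N8 carries the formal positive charge and stands in a double bond to C6, a methylene carbon outside the ring. The other reactant is an alkyne with its triple bond between C1 and C5. C1 bears one hydrogen. C5 bears a phenyl ring, and a trifluoromethyl group sits on that ring at the position opposite C5.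

The right side is one neutral molecule with two five-membered rings that share the atoms N7 and N8. The new ring runs through N8, C6, C5, C1 and N7. C6-N8 drops to a single bond. C5-C1, the triple bond of the alkyne, is a double bond in the product. Neither N7 nor N8 carries a formal charge on this side. C5 now has C6, C1 and the phenyl ring as its neighbours, and C1 has N7 as a new neighbour.

The two levels differ in how the energy is computed, not in the structures: the geometries are those of B3LYP-D3(BJ)/def2-SVP; by reaction energy is meant the difference between the separate, relaxed molecules of the two sides; all energies are electronic energies in the gas phase. At B3LYP-D3(BJ)/def2-SVP this step's reaction energy is -62.8 kcal/mol; at ωB97M-V/def2-TZVP it is -59.7 kcal/mol; that is a shift of +3.1 kcal/mol. Over 137 counted steps of this class, the median shift is +1.7 kcal/mol, with eight of ten between +0.7 kcal/mol and +2.8 kcal/mol; this step, one of those counted, lies over that span. On a further step of the class, add 1.7 kcal/mol to its reaction energy at B3LYP-D3(BJ)/def2-SVP to estimate the one at ωB97M-V/def2-TZVP; 1.1 kcal/mol is the margin (how far that span reaches from its median); the margin is on the shift between the two levels alone, not on how accurate either level is. For this step the rule yields -62.8 kcal/mol plus 1.7 kcal/mol, that is -61.1 kcal/mol; the calculation at ωB97M-V/def2-TZVP has -59.7 kcal/mol; the two values lie 1.4 kcal/mol apart, outside the margin.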